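What bonds change in `CC(C)(c1ccoc1)[C:6]#[CH:4].C1CO[BH:1]O1>>CC(C)(c1ccoc1)[C:6](=[CH2:4])[B:1]1OCCO1`, and how far does the barrier of such a step move between two kinds of calculation, and what should I allow for on a next one?

Two bonds have to be made, C6-B1 and C4-H1, and one has to be broken, B1-H1. The step drawn here, read from left to right, is a hydroboration of an alkyne by a free monomeric borane, boron and hydrogen adding to one side over four centres. Start with the alkyne, `[CH:4]#[C:6]C(C)(C)c1ccoc1`. Its triple bond runs between C6 and C4. C4 is the terminal carbon and carries one hydrogen. C6 carries no hydrogen; its other neighbour is a quaternary carbon, which bears two methyl groups and a furan ring. That furan is a five-membered ring with one oxygen atom, and the ring carbon attached to the quaternary carbon is separated from the oxygen by one further ring carbon. Now the borane, `[BH:1]1OCCO1`. It is a five-membered ring of one boron atom, two oxygen atoms and two methylene groups, with the oxygen atoms on either side of the boron and the methylene groups linking them. That boron is B1, and besides its two ring oxygens it carries one hydrogen, H1. The product, `[CH2:4]=[C:6]([B:1]1OCCO1)C(C)(C)c1ccoc1`, has C6-C4 as a double bond, with two hydrogens on C4, and C6 bears the boron ring and the quaternary carbon.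

The geometries come from B3LYP-D3(BJ)/def2-SVP; the barriers, electronic energies in the gas phase, count from the separated molecules. This step's barrier reads 29.2 kcal/mol at B3LYP-D3(BJ)/def2-SVP and 36.1 kcal/mol at B3LYP-D3(BJ)/def2-TZVP, a move by +6.9 kcal/mol. In its class the 126 steps computed alike have a median move of +4.9 kcal/mol; eight of ten moves range from +3.5 kcal/mol to +6.2 kcal/mol: this step lies over the upper end of that span. Take what B3LYP-D3(BJ)/def2-SVP gives for the barrier of a next step computed alike, add the class's median, and the result estimates the B3LYP-D3(BJ)/def2-TZVP barrier within an allowance of 1.4 kcal/mol: it held in eight of ten or more of these steps. For this step the sum of 29.2 kcal/mol and the median is 34.1 kcal/mol; the barrier at B3LYP-D3(BJ)/def2-TZVP is 36.1 kcal/mol, 2.0 kcal/mol away, outside the allowance; without the median the distance is 6.9 kcal/mol. This step belongs to the 126 steps counted.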